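Start with what is drawn. The reactant `C/[CH:5]=[C:7](\O)[NH:3][CH2:6][NH2:4]` carries a methyl group on the alkene carbon C5. Its neighbour C7 bears a hydroxyl group and the nitrogen N3. From N3 the chain goes on through the methylene carbon C6 to the free amino group N4. In the product `C[C@H:5](/[C:7](O)=[NH+:3]\[CH2-:6])[NH2:4]` the amino group has moved. N4-C5 forms and C6-N4 breaks. C7-C5 drops to a single bond, and C7-N3 rises to a double bond. As drawn, N3 now holds a positive charge and C6, left as a bare methylene end, a negative one. The reacting atoms N4, C5, C7, N3 and C6 make up a ring of five atoms at the transition state.

What would one expect from these structures alone? The forecaster reasoned that the product is a charge-separated ylide, and mistakenly saw nothing to steady its charges (the carbanion is in fact conjugated with the iminium unit, to which the hydroxyl group donates). It therefore expected a costly reaction with a late transition state. The forecaster thought that the lone pair on N3 would push toward C6 and help the amino group to leave. It reasoned that C5 could take up the nitrogen only once the link to C6 had stretched. So the forecaster expected C6-N4 to change before N4-C5, and it pictured two stages through a single transition state: a departure, then a capture. The barrier should be large in the forecaster's view, since the nitrogen would have to swing across the five-atom span and would leave a carbanion.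

Now along the computed path. Two conventions come beforehand: energies are given in electronic energy at B3LYP-D3(BJ)/def2-SVP in the gas phase, unless something else is named, and a barrier is counted from the minimum at the reactant end of the path. Also, by bond order is meant the Wiberg bond order in the IAO basis, by charge the IAO charge.

Where do the two bonds to N4 stand at a point near the start of the stretch? In the calculation, at 25% of the stretch of the path in which the bonds change the electronic energy at B3LYP-D3(BJ)/def2-SVP in the gas phase is 75.8 kcal/mol above the minimum at the reactant end of the path, with N4-C5 at 1.77 Å (bond order 0.55), C6-N4 at 1.50 Å (0.92). The midpoints of the two changes can be asked for next. For the new bond, N4-C5 is half changed at 23% of the stretch of the path in which the bonds change. For the old one, C6-N4 is half changed at 74% of that stretch. On the sequence, the blind forecast that C6-N4 would change before N4-C5 along the path does not hold: along the path C6-N4 lags behind N4-C5. The forecast that the path would run in two stages does not hold: the path runs in one stage.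

Where is the top of the path? The calculation finds that the transition state comes at 70% of the stretch of the path in which the bonds change. The amino nitrogen is worth a look there, with its two carbon partners: at 70% of the stretch of the path in which the bonds change the electronic energy at B3LYP-D3(BJ)/def2-SVP in the gas phase is 81.5 kcal/mol above the minimum at the reactant end of the path, with N4-C5 at 1.51 Å (bond order 0.92), C6-N4 at 1.72 Å (0.64). Regarding the position of the saddle point, the blind forecast that the transition state would be late holds: judged by how far the bond changes have come, the transition state is late.

How high is the top? The path itself has an 81.5 kcal/mol barrier in electronic energy above the minimum at the reactant end of the path at B3LYP-D3(BJ)/def2-SVP in the gas phase. A single-point energy on the same geometries yields an 80.0 kcal/mol barrier in electronic energy above the minimum at the reactant end of the path at ωB97M-V/def2-TZVP//B3LYP-D3(BJ)/def2-SVP in the gas phase. For the height, the blind forecast of 50.0 kcal/mol for the barrier in electronic energy above the minimum at the reactant end of the path at B3LYP-D3(BJ)/def2-SVP in the gas phase lies 31.5 kcal/mol under the calculated value.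

What remains is the product end, where the methylene carbon C6 has let go of the nitrogen: at 100% of the stretch of the path in which the bonds change the electronic energy at B3LYP-D3(BJ)/def2-SVP in the gas phase is 67.5 kcal/mol above the minimum at the reactant end of the path, with N4-C5 at 1.47 Å (bond order 1.00), C6-N4 at 2.31 Å (0.12).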